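`C/[CH:4]=[CH:7]/[CH:5]=[CH2:6].O=C/[CH:3]=[CH:9]/C(F)(F)F`

What does putting a nitro group in place of the methyl group on C4 of the diene do to the barrier and the transition state of its ring closure with `O=C/[CH:3]=[CH:9]/C(F)(F)F`?

Both reactions share this aldehyde, with C3 bearing the aldehyde group and C9 the trifluoromethyl group. Both also share the carbon chain C4, C7, C5, C6 of the diene, which ends in a methylene group at C6. In both, C6-C3 and C4-C9 form, so a new ring closes. C5-C7 rises to a double bond, while C6-C5, C7-C4 and C3-C9 each drop to a single bond. The transition state of each member is endo, with the aldehyde's carbonyl group s-cis to the C3-C9 double bond, and its reacting atoms form a ring of six atoms.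

The one difference is the group on C4: the methyl member starts from `[CH2:6]=[CH:5]/[CH:7]=[CH:4]/C`, the nitro member from `[CH2:6]=[CH:5]/[CH:7]=[CH:4]/[N+](=O)[O-]`. C4 is a reacting atom: it carries one end of the new bond C4-C9, and the varied group is attached right there.

Three things are open. How high is the barrier in each member? How do the two new bonds stand at each transition state, beginning with the one on the substituted atom? And where does each reaction end?

On the energies, what follows is electronic energy at ωB97M-V/def2-TZVP on geometries from B3LYP-D3(BJ)/def2-SVP in the gas phase wherever nothing else is named, with each barrier counted from the separated molecules. Going from the methyl member to the nitro member raises the barrier in electronic energy above the separated molecules at ωB97M-V/def2-TZVP//B3LYP-D3(BJ)/def2-SVP in the gas phase by 2.2 kcal/mol, from 15.1 kcal/mol to 17.3 kcal/mol.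

Now the transition states. The bond orders are of Wiberg's kind, in the IAO basis, at B3LYP-D3(BJ)/def2-SVP. The group stands on C4. The bond to ask about next is C4-C9, with C6-C3 beside it in the same structure: how long is each? C4-C9 at the transition state of the methyl member, 2.21 Å, is shorter than C6-C3, 2.34 Å. C6-C3 at the transition state of the nitro member, 2.36 Å, is longer than C4-C9, 2.18 Å.

What of the C6-C3 distance across the two members, and how evenly do the two new bonds progress? The two members are about the same in the C6-C3 distance, the mean share of their change in bond order that the two forming bonds have made and the synchronicity, all at the transition state.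

And where does each saddle point stand between the starting molecules and the product? The transition state is early in both members.

Each step ends in a ring of six carbons with C5-C7 as its one ring double bond: `C[C@H:4]1[CH:7]=[CH:5][CH2:6][C@@H:3](C=O)[C@@H:9]1C(F)(F)F` from the methyl member and `O=C[C@@H:3]1[CH2:6][CH:5]=[CH:7][C@H:4]([N+](=O)[O-])[C@H:9]1C(F)(F)F` from the nitro member. In this ring the varied group stands on C4, next to C9 with the trifluoromethyl group, and C3 with the aldehyde group lies beside C9. How much energy does each step set free? The reaction energy in electronic energy between the separate, relaxed molecules of the two sides at ωB97M-V/def2-TZVP//B3LYP-D3(BJ)/def2-SVP in the gas phase for the methyl member, -46.6 kcal/mol, and that for the nitro member, -47.1 kcal/mol, are about the same.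

Last comes the barrier from the calculation that produced the geometries: the barrier in electronic energy above the separated molecules at B3LYP-D3(BJ)/def2-SVP in the gas phase for the methyl member, 7.2 kcal/mol, is lower than that for the nitro member, 9.4 kcal/mol.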